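To the forecaster, `[H]/N=[C:6](\[O:3]C)[CH3:9].NC[CH:1]=[CH2:7]>>N=[C:6]=[CH2:9].C[O:3][CH:1](CN)[CH3:7]` looked like a double group transfer through a ring of six atoms. I fix the names now: partner A is `[H]/N=[C:6](/[CH3:9])[O:3]C`, which bears H9, O3, C6 and C9, and partner B is `[CH2:7]=[CH:1]CN`, which bears C1 and C7. I read the drawing. C6 carries N, O3 and C9. C9 carries H9. C1 is the internal alkene carbon and C7 the terminal one. Two bonds form: C7-H9 and C1-O3. Two bonds break: C9-H9 and C6-O3. C9-C6 rises to a double bond. C1-C7 drops to a single bond. So H9 moves from C9 to C7, and O3 moves from C6 to C1.

Now the forecaster's line, step by step. The forecaster judged the cumulated double bonds of the new product to be costly. It reasoned that the saturated ether on the other side would pay back little of that cost. The forecaster concluded that the step would be markedly uphill. It reasoned that the transition state should therefore resemble the product side. The forecaster expected C6-O3 to be stretched and C9-H9 to be breaking before the new bonds to C1 and C7 were made. The forecaster concluded that the transition state would be late. It thought that a transfer of this type between neutral partners would carry its own heavy price. It reasoned that the uphill character would push the barrier further up. It guessed a value for the barrier and for each of the two breaking bonds.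

I turn to the calculation and commit to one item at a time. Energies are given in electronic energy at ωB97M-V/def2-TZVP//B3LYP-D3(BJ)/def2-SVP in the gas phase, unless something else is named, and a barrier is counted from the complex of the two partners. The two ends of the path come first, and the calculation gives a reaction energy of 16.0 kcal/mol in electronic energy between the minima at the two ends of the path at ωB97M-V/def2-TZVP//B3LYP-D3(BJ)/def2-SVP in the gas phase. What does it cost to bend the two partners into shape? The 84.9 kcal/mol of electronic energy to distort partner A, the 30.2 kcal/mol of electronic energy to distort partner B and the electronic interaction energy of -49.0 kcal/mol between them add up to the barrier of 66.1 kcal/mol in electronic energy above the separated molecules at B3LYP-D3(BJ)/def2-SVP in the gas phase. And how high is the barrier itself? Next comes a barrier in electronic energy above the complex of the two partners at B3LYP-D3(BJ)/def2-SVP in the gas phase that comes to 73.0 kcal/mol. One caution: in a basis of this size each partner borrows the other's basis functions once the two are close, which lowers the complex and the transition state by a few kcal/mol against the separated molecules (basis-set superposition). The barrier I commit to is a barrier in electronic energy above the complex of the two partners at ωB97M-V/def2-TZVP//B3LYP-D3(BJ)/def2-SVP in the gas phase that comes to 79.6 kcal/mol. The blind forecast of 60.0 kcal/mol for the barrier in electronic energy above the complex of the two partners at ωB97M-V/def2-TZVP//B3LYP-D3(BJ)/def2-SVP in the gas phase came out 19.6 kcal/mol too low.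

Next I take the geometry. I begin with the bond that gives up the hydrogen. The optimised path has C9-H9 measuring 1.10 Å at the reactant end of the path and C9-H9 measuring 1.86 Å at the transition state. The forecast of 1.45 Å for C9-H9 came out 0.41 Å too short. The oxygen's old bond comes next. Here I find C6-O3 measuring 1.36 Å at the reactant end of the path and C6-O3 measuring 1.49 Å at the transition state. The forecast of 1.98 Å for C6-O3 came out 0.49 Å too long. For the new bonds, the saddle point has C7-H9 measuring 1.18 Å and C1-O3 measuring 1.91 Å. The product end has C7-H9 measuring 1.10 Å at the product end of the path and C1-O3 measuring 1.42 Å.

Lengths alone leave me short, so I want bond orders and charges. Charges are IAO charges and bond orders are Wiberg bond orders in the IAO basis, at B3LYP-D3(BJ)/def2-SVP. The bond order of C1-O3 at the transition state, 0.43, is smaller than that of C7-H9, 0.73. The bond order of C9-H9 at the transition state, 0.17, is smaller than that of C6-O3, 0.79. The carbon frame shows C9-C6 with a bond order of 1.34 at the transition state and C1-C7 with a bond order of 1.19. I check the atom that receives oxygen. The calculation puts -0.12 e on C1 at the reactant end of the path against 0.08 e on C1 at the transition state. The oxygen itself goes from -0.35 e on O3 at the reactant end of the path to -0.28 e on O3 at the transition state.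

How far has each bond come? C9-H9 has covered 82% of the way to its product bond order. C7-H9 has covered 76% of the way to its product bond order. C1-O3 has covered 45% of the way to its product bond order. C6-O3 has covered 24% of the way to its product bond order. The forecast that C6-O3 would give way ahead of the new bonds does not hold: it lags behind both at the transition state. Now the sequence. Along the path C9-H9 and C7-H9 change together. Along the path C9-H9 changes before C6-O3. Along the path C7-H9 changes before C1-O3. The path has a single stage. One more item remains, the overall position. On average the four forming and breaking bonds stand at 57% of their change in bond order at the transition state. The blind forecast that the transition state would be late does not hold: this is a central transition state.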